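`C[C:5](=[CH2:1])[O:9][CH2:8]/[CH:2]=[CH:4]/C`

Six atoms carry the whole change here: C1, C5, O9, C8, C2 and C4. In the starting material `C[C:5](=[CH2:1])[O:9][CH2:8]/[CH:2]=[CH:4]/C` they stand in an open chain. C1 is the methylene end of the double bond on C5, C5 also bears a methyl group and the oxygen O9, and O9 is tied through the methylene carbon C8 to the second double bond, C2-C4, whose carbon C4 carries a methyl group. In the product `C[C:5]([CH2:1][C@@H:4](C)[CH:2]=[CH2:8])=[O:9]` the chain is joined the other way round. C1-C4 forms as the new carbon-carbon bond, and O9-C8 breaks. Around these two events the double bonds change places. C5-O9 rises to a double bond and becomes the carbonyl group of a methyl ketone. C8-C2 rises to a double bond and ends as a vinyl group. C1-C5 drops to a single bond, and C2-C4 drops to a single bond as well. C4 ends up as a stereocentre with a methyl group, a vinyl group and the new link to C1.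

At the saddle point the reacting atoms form a ring of six atoms, and the calculation finds it in the chair shape. That structure, and the minima on both sides of it, were optimised at B3LYP-D3(BJ)/def2-SVP in the gas phase. Every other level was applied as a single point to those same structures.

A chemist who reads a barrier for this rearrangement reads it at some level of theory. How high is the barrier at the level that produced the structures? What do the other three levels give for the same step? How many kilocalories lie between them? As for conventions, the level is B3LYP-D3(BJ)/def2-SVP in the gas phase and the energies are given in electronic energy, unless something else is named; a barrier is counted from the reactant at its lowest located minimum.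

Now the barriers, level after level: keeping the structures of the saddle point and of the minima on both sides as B3LYP-D3(BJ)/def2-SVP gave them, the barrier in electronic energy above the reactant at its lowest located minimum in the gas phase is 27.7 kcal/mol at B3LYP-D3(BJ)/def2-SVP, 31.7 kcal/mol at B3LYP/def2-SVP, 29.1 kcal/mol at PBE0-D3(BJ)/def2-TZVP and 32.7 kcal/mol at ωB97X-D/def2-TZVP.

The product side is the next question: how much energy separates the ketone from the enol ether? With the geometry's own level the step has a reaction energy in electronic energy between the separate, relaxed molecules of the two sides at B3LYP-D3(BJ)/def2-SVP in the gas phase that comes to -16.8 kcal/mol. Leaving the dispersion term out yields a reaction energy in electronic energy between the separate, relaxed molecules of the two sides at B3LYP/def2-SVP//B3LYP-D3(BJ)/def2-SVP in the gas phase that comes to -15.2 kcal/mol. The third level returns a reaction energy in electronic energy between the separate, relaxed molecules of the two sides at PBE0-D3(BJ)/def2-TZVP//B3LYP-D3(BJ)/def2-SVP in the gas phase that comes to -17.5 kcal/mol. The fourth comes out with a reaction energy in electronic energy between the separate, relaxed molecules of the two sides at ωB97X-D/def2-TZVP//B3LYP-D3(BJ)/def2-SVP in the gas phase that comes to -18.8 kcal/mol.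

What remains are the shifts of the barrier against the geometry's own level, in the same order. For the dispersion term, at B3LYP-D3(BJ)/def2-SVP, in electronic energy, the D3(BJ) dispersion term lowers the barrier, counted from the reactant at its lowest located minimum, by 4.0 kcal/mol. Next, in electronic energy in the gas phase, the change from B3LYP-D3(BJ)/def2-SVP to PBE0-D3(BJ)/def2-TZVP//B3LYP-D3(BJ)/def2-SVP raises the barrier, counted from the reactant at its lowest located minimum, by 1.4 kcal/mol. Finally, in electronic energy in the gas phase, the change from B3LYP-D3(BJ)/def2-SVP to ωB97X-D/def2-TZVP//B3LYP-D3(BJ)/def2-SVP raises the barrier, counted from the reactant at its lowest located minimum, by 5.0 kcal/mol.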